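As drawn, the reactant `C[N:1](N[CH:4]=[O:8])[CH:5](C)[CH3:7]` carries three groups on N1: a methyl group, the isopropyl carbon C5, and a second nitrogen that bears the formyl group built from C4 and O8. C5 holds two methyl groups, and one of them is C7 with the hydrogen H7. The products are propene, `C[CH:5]=[CH2:7]`, and the charge-separated fragment `C[N-:1]/[NH+]=[CH:4]\[OH:8]`, drawn with a formal negative charge on N1 and a formal positive charge on the neighbouring nitrogen. Reading one side against the other, O8-H7 forms, C5-N1 breaks and C7-H7 breaks. C5-C7 rises to a double bond, as does the bond between C4 and its nitrogen, and C4-O8 drops to a single bond.

From the structures alone, the forecaster expected a costly step. It reasoned that cutting a carbon-nitrogen single bond and stretching a methyl carbon-hydrogen bond would both cost energy, that the reacting atoms would have to be gathered into a large cyclic array, and that ending in a charge-separated product would add to the price while propene should give back only a small return. On the sequence, the forecaster argued that the formyl oxygen should accept the hydrogen readily, and that the negative character growing on N1 would have to be compensated by the arrival of H7 on O8. The forecaster concluded that the new oxygen-hydrogen bond should be made before the carbon-nitrogen bond lengthened. The forecaster judged the product side to lie above the reactant and expected the heavy-atom cleavage to trail the hydrogen transfer. It therefore expected a saddle point close to the fragments in character, and a path that would show hydrogen transfer and then scission as two separate stages over one saddle.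

Two conventions are needed to follow the computed path. For the energies, unless something else is named, an energy here is an electronic energy at B3LYP-D3(BJ)/def2-SVP in the gas phase, and a barrier is counted from the minimum at the reactant end of the path. For the bonds, by bond order is meant the Wiberg bond order in the IAO basis.

The place to start is the beginning of the stretch, where the three bonds that form or break can be inspected side by side: 2% into the stretch of the path in which the bonds change, the electronic energy at B3LYP-D3(BJ)/def2-SVP in the gas phase stands at 23.7 kcal/mol above the minimum at the reactant end of the path; O8-H7 is 1.89 Å long (bond order 0.04), C5-N1 is 1.63 Å long (0.91), C7-H7 is 1.09 Å long (0.91). The next matter is the position of the saddle point on this stretch, and the transition state lies at 61% of the stretch of the path in which the bonds change. Beyond it, the same three bonds deserve a second inspection, with attention to where H7 now sits between C7 and O8: 76% into the stretch of the path in which the bonds change, the electronic energy at B3LYP-D3(BJ)/def2-SVP in the gas phase stands at 67.6 kcal/mol above the minimum at the reactant end of the path; O8-H7 is 1.03 Å long (bond order 0.68), C5-N1 is 2.28 Å long (0.16), C7-H7 is 1.70 Å long (0.14).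

How the three changes are spaced can be read from their midpoints. In the calculation, C5-N1 reaches half of its change at 55% of the stretch of the path in which the bonds change, and C7-H7 reaches half of its change at 57% of that stretch. For the new bond to oxygen, O8-H7 reaches half of its change at 58% of that stretch. At the saddle point itself, O8-H7, C5-N1 and C7-H7 are about equally far along at the transition state. Concerning the sequence, the blind forecast that O8-H7 would change before C5-N1 along the path stays open: the calculation does not settle it. The forecast that the path would run in two stages does not hold: the path has a single stage. As to the location of the saddle point, the forecast that the transition state would be late holds: judged by how far the bond changes have come, the transition state is late.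

There remains the height of the path. The profile passes over a barrier in electronic energy above the minimum at the reactant end of the path at B3LYP-D3(BJ)/def2-SVP in the gas phase that comes to 70.9 kcal/mol. Single-point energies on the same geometries give a barrier in electronic energy above the minimum at the reactant end of the path at ωB97M-V/def2-TZVP//B3LYP-D3(BJ)/def2-SVP in the gas phase that comes to 76.1 kcal/mol. On the question of height, the blind forecast of 44.0 kcal/mol for the barrier in electronic energy above the minimum at the reactant end of the path at B3LYP-D3(BJ)/def2-SVP in the gas phase came out 26.9 kcal/mol too low.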